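Student: How high is the barrier of this step, and how much does that number depend on the level of theory?

Tutor: Look at the structures as drawn, since everything starts there: `O=[C:9]=[C:1](F)F.CC[C:6]#[CH:2]>>CC[C:6]1=[CH:2][C:1](F)(F)[C:9]1=O`. On the left, C1 carries two fluorine atoms and is doubly bonded to C9, and C9 carries the oxygen. In the other molecule, C6 bears an ethyl group, C2 bears a hydrogen, and a triple bond joins the two. On the right, two bonds form, C1-C2 and C9-C6, while C1-C9 drops to a single bond and C2-C6 drops to a double bond. The product holds a four-membered ring, with the oxygen still on C9 and both fluorine atoms still on C1. As drawn, from left to right, this step is a [2+2] cycloaddition of a ketene with an alkyne to a cyclobutenone.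

The saddle point and the minima on both sides were optimised once, at B3LYP-D3(BJ)/def2-SVP; every other level is a single point on those geometries. So two questions are open. How high is the saddle point above the starting molecules, and how far does that number differ from level to level? The setting, unless another is named: electronic energy, B3LYP-D3(BJ)/def2-SVP, the gas phase, with a barrier measured from the separated molecules.

Take the shifts before the barriers. Begin with two levels that share a functional and differ in basis set: from B3LYP-D3(BJ)/def2-SVP to ωB97X-D/6-311+G(d,p)//B3LYP-D3(BJ)/def2-SVP the barrier, counted from the separated molecules, rises by 3.9 kcal/mol; both barriers are in electronic energy in the gas phase. For the second of that pair, from B3LYP-D3(BJ)/def2-SVP to ωB97X-D/def2-TZVP//B3LYP-D3(BJ)/def2-SVP the barrier, counted from the separated molecules, rises by 5.3 kcal/mol; both barriers are in electronic energy in the gas phase. Now return to the basis set of the geometry's own level and take away one term: at B3LYP-D3(BJ)/def2-SVP, in electronic energy, the D3(BJ) dispersion term lowers the barrier, counted from the separated molecules, by 5.3 kcal/mol. The remaining two levels share one basis set. For the first of them, from B3LYP-D3(BJ)/def2-SVP to B3LYP/6-31G(d)//B3LYP-D3(BJ)/def2-SVP the barrier, counted from the separated molecules, rises by 3.5 kcal/mol; both barriers are in electronic energy in the gas phase. For the second, which carries the dispersion term, from B3LYP-D3(BJ)/def2-SVP to B3LYP-D3(BJ)/6-31G(d)//B3LYP-D3(BJ)/def2-SVP the barrier, counted from the separated molecules, falls by 1.9 kcal/mol; both barriers are in electronic energy in the gas phase.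

What, then, are the barriers themselves? The geometry's own level gives a 3.3 kcal/mol barrier in electronic energy above the separated molecules at B3LYP-D3(BJ)/def2-SVP in the gas phase. In the same order as before, the first single point has a 7.2 kcal/mol barrier in electronic energy above the separated molecules at ωB97X-D/6-311+G(d,p)//B3LYP-D3(BJ)/def2-SVP in the gas phase. Its partner level shows an 8.6 kcal/mol barrier in electronic energy above the separated molecules at ωB97X-D/def2-TZVP//B3LYP-D3(BJ)/def2-SVP in the gas phase. The level that drops the dispersion term gives an 8.6 kcal/mol barrier in electronic energy above the separated molecules at B3LYP/def2-SVP//B3LYP-D3(BJ)/def2-SVP in the gas phase. Next comes a 6.8 kcal/mol barrier in electronic energy above the separated molecules at B3LYP/6-31G(d)//B3LYP-D3(BJ)/def2-SVP in the gas phase. Last stands a 1.4 kcal/mol barrier in electronic energy above the separated molecules at B3LYP-D3(BJ)/6-31G(d)//B3LYP-D3(BJ)/def2-SVP in the gas phase, alongside a 6.7 kcal/mol barrier in electronic energy above the complex of the two partners at B3LYP-D3(BJ)/6-31G(d)//B3LYP-D3(BJ)/def2-SVP in the gas phase. One caution: in a basis of this size each partner borrows the other's basis functions once the two are close, which lowers the complex and the transition state by a few kcal/mol against the separated molecules (basis-set superposition).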